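At the reactant end of the path stands the intact diazirine `COC1(CC(C)(C)C)N=N1`, and the step under discussion is drawn as `CC(C)(C)C[C@:1]1([O:7]C)[N:4]=[N:6]1>>CC(C)(C)C[C:1][O:7]C.[N:4]#[N:6]`. The ring of this reactant has three members. They are C1, N4 and N6, and a double bond joins N4 to N6. C1 has four neighbours: N4, N6, O7 and a methylene carbon that carries a tert-butyl group. O7 is the oxygen of a methoxy group. From C1 the two ring bonds run to different nitrogen atoms, and the drawing gives them the same form, a single bond each. On the product side C1 has two neighbours, O7 and that same methylene carbon. N4 and N6 stand apart from it there as dinitrogen, joined by a triple bond. Two bonds therefore break, C1-N4 and C1-N6, and the drawing marks no new bond between separate atoms. The methyl group on O7 and the tert-butyl group take no part in the bonds that the drawing changes.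

The step drawn here, read from left to right, is a loss of dinitrogen from a diazirine to a carbene.

What the drawing leaves open is the energy along the path and the place of its highest point. The level is B3LYP-D3(BJ)/def2-SVP in the gas phase and the energies are given in electronic energy, unless something else is named; a barrier is counted from the minimum at the reactant end of the path. The bond orders are of Wiberg's kind, in the IAO basis. The bonds to look at are C1-N4 and C1-N6, and each length and bond order given for the path belongs to one of these two. 1% into the stretch of the path in which the bonds change, the electronic energy at B3LYP-D3(BJ)/def2-SVP in the gas phase stands at 11.4 kcal/mol above the minimum at the reactant end of the path; C1-N4 is 1.63 Å long (bond order 0.84), C1-N6 is 1.50 Å long (0.93).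

Where along the stretch does the transition state lie? The transition state comes at 28% of the stretch of the path in which the bonds change. How high does that point stand? The climb to the saddle point comes out as a 27.7 kcal/mol barrier in electronic energy above the minimum at the reactant end of the path at B3LYP-D3(BJ)/def2-SVP in the gas phase. Beside it stands a 29.2 kcal/mol barrier in electronic energy above the minimum at the reactant end of the path at ωB97M-V/def2-TZVP//B3LYP-D3(BJ)/def2-SVP in the gas phase. How far have the two breaking bonds changed in bond order at that point? The two breaking bonds have made 37% of their change in bond order at the transition state, on average: by that measure (under 40% early, over 60% late) it is early; where it lies on the way, in per cent of the stretch, is another measure. Along the path the bonds change in one stage.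

The path runs on beyond the saddle point, and C1-N4 and C1-N6 carry the account again, with N4 and N6 still the atoms to watch. 50% into the stretch of the path in which the bonds change, the electronic energy at B3LYP-D3(BJ)/def2-SVP in the gas phase stands at 20.8 kcal/mol above the minimum at the reactant end of the path; C1-N4 is 2.33 Å long (bond order 0.23), C1-N6 is 2.02 Å long (0.31). At 50% of that stretch the path is not yet at its end: the energy there lies 19.8 kcal/mol above the minimum at the product end of the path. The step as a whole carries a 1.0 kcal/mol reaction energy in electronic energy between the minima at the two ends of the path at B3LYP-D3(BJ)/def2-SVP in the gas phase. On the same geometries the more reliable ωB97M-V/def2-TZVP gives this step a reaction energy of -4.9 kcal/mol. In electronic energy the step is therefore downhill, not uphill.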